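Look at what sits on the reacting atoms in `C/[CH:2]=[N+:4](/C)[O-:8].COC(OC)[C:1]#[C:5]C>>COC(OC)[C:1]1=[C:5](C)[O:8][N:4](C)[C@H:2]1C`. On the left, C2 carries a methyl group and a hydrogen, N4 carries a methyl group and the formal positive charge, and O8 carries the formal negative charge. On the alkyne, C5 bears a methyl group and C1 bears a dimethoxymethyl group. Which bonds must form? Read the right-hand side: C2-C1 forms, O8-C5 forms, and a ring of five atoms closes. C2-N4 drops to a single bond, and C1-C5, drawn triple on the left, is drawn double on the right. As drawn, from left to right, this step is a 1,3-dipolar cycloaddition of a nitrone to an alkyne.

Where does the geometry of the saddle point come from? It was optimised at B3LYP-D3(BJ)/def2-SVP, as were the minima on both sides, and every other level you meet today is a single point on those geometries. At the saddle point, the reacting atoms form a ring of five atoms. Two questions are open: how high is the barrier at the geometry's own level, and how far does that number differ at the others?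

The setting, unless another is named: electronic energy, B3LYP-D3(BJ)/def2-SVP, the gas phase, with a barrier measured from the separated molecules. The calculation arrives at a barrier that comes to 6.3 kcal/mol above the separated molecules, in electronic energy at B3LYP-D3(BJ)/def2-SVP in the gas phase. For the overall step, you read a -52.4 kcal/mol reaction energy between the separate, relaxed molecules of the two sides, in electronic energy at B3LYP-D3(BJ)/def2-SVP in the gas phase. What does the dispersion term contribute? At B3LYP-D3(BJ)/def2-SVP, in electronic energy, the D3(BJ) dispersion term lowers the barrier, counted from the separated molecules, by 9.7 kcal/mol. The single point with the plain name of that level yields a barrier that comes to 16.0 kcal/mol above the separated molecules, in electronic energy at B3LYP/def2-SVP//B3LYP-D3(BJ)/def2-SVP in the gas phase. The overall step stands at a -43.0 kcal/mol reaction energy between the separate, relaxed molecules of the two sides, in electronic energy at B3LYP/def2-SVP//B3LYP-D3(BJ)/def2-SVP in the gas phase.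

Now keep the basis set and take another functional. There you meet a barrier that comes to 9.2 kcal/mol above the separated molecules, in electronic energy at ωB97X-D/def2-SVP//B3LYP-D3(BJ)/def2-SVP in the gas phase. The overall step comes to a -57.7 kcal/mol reaction energy between the separate, relaxed molecules of the two sides, in electronic energy at ωB97X-D/def2-SVP//B3LYP-D3(BJ)/def2-SVP in the gas phase. What is the shift against the geometry's own level? From B3LYP-D3(BJ)/def2-SVP to ωB97X-D/def2-SVP//B3LYP-D3(BJ)/def2-SVP the barrier, counted from the separated molecules, rises by 2.9 kcal/mol; both barriers are in electronic energy in the gas phase.

The last level has another functional and another basis set. There you find a barrier that comes to 11.7 kcal/mol above the separated molecules, in electronic energy at ωB97M-V/def2-TZVP//B3LYP-D3(BJ)/def2-SVP in the gas phase. The overall step stands at a -52.4 kcal/mol reaction energy between the separate, relaxed molecules of the two sides, in electronic energy at ωB97M-V/def2-TZVP//B3LYP-D3(BJ)/def2-SVP in the gas phase. And the shift? From B3LYP-D3(BJ)/def2-SVP to ωB97M-V/def2-TZVP//B3LYP-D3(BJ)/def2-SVP the barrier, counted from the separated molecules, rises by 5.4 kcal/mol; both barriers are in electronic energy in the gas phase.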